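What changes in this step, bond by bond, and how is its reaction energy corrected between two kinds of energy?

In the alkyne `COB(OC)[C:7]#[CH:6]`, C7 carries a boron atom with two methoxy groups, and C6, the other alkyne carbon, carries one hydrogen. Its partner `[N-:1]=[N+:5]=[O:2]` is a chain of three atoms, N1, N5 and O2, with no substituent on any of them; as drawn, N1 bears the negative formal charge and N5 the positive one. The product side is one molecule, `COB(OC)[c:7]1[n:1][n:5][o:2][cH:6]1`.

The step drawn here, read from left to right, is a 1,3-dipolar cycloaddition of nitrous oxide to an alkyne.

Two bonds form. O2-C6 joins the oxygen end of the chain to the carbon with the hydrogen, and N1-C7 joins the nitrogen end to the carbon with the boron group. No bond is drawn as broken. The new molecule contains a ring of five atoms, running from C7 through N1, N5, O2 and C6 and back to C7. The triple bond C6-C7 of the alkyne is a ring bond on the product side, and O2-N5 and N5-N1, each drawn double in the chain, are ring bonds there as well. The formal charges on N1 and N5 are gone, for the product is drawn with none.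

Throughout this class two molecules become one; a reaction energy here is the product side's energy less the reactant side's, taken between the separate, relaxed molecules of the two sides; a single level serves throughout, B3LYP-D3(BJ)/def2-SVP in the gas phase, for geometries and harmonic frequencies too; 298.15 K, every species an ideal gas at 1 atm; the entropy term means minus the temperature times the entropy of the product side less that of the reactant side, so lost entropy shows as a plus.

The electronic reaction energy of this step, -42.9 kcal/mol, becomes -27.9 kcal/mol in free energy: the correction amounts to +15.0 kcal/mol.

The entropy term alone comes to +12.8 kcal/mol: the product is one molecule where two moved and turned freely, and that motion is now vibration; zero-point energy and thermal enthalpy make up the other +2.2 kcal/mol of the correction.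

For the 30,148 computed steps of whatever class in which two molecules become one, the largest with 28 non-hydrogen atoms, the corrections have their median at +18.1 kcal/mol; +16.0 kcal/mol to +19.8 kcal/mol holds four in five; for a similar step of a class not counted here the rule by the count of molecules says: add 18.1 kcal/mol to its electronic reaction energy; margin 2.1 kcal/mol. That count is mostly of cycloadditions, though, and a whole class of any kind can lie outside its margin, often at about 15 kcal/mol.

Taken by itself, this class has 119 counted steps with a median correction of +15.0 kcal/mol, and +14.5 kcal/mol to +16.3 kcal/mol holds four in five; this step lies inside that range.

The reaction energy in free energy of a further step of this class is estimated as its electronic reaction energy plus 15.0 kcal/mol, the margin being 1.3 kcal/mol (how far that range reaches from its median: at least four in five of the counted steps stay within that margin); such a margin covers the correction alone and says nothing of how accurate either reaction energy is.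

On this step, by the count of molecules alone, -42.9 kcal/mol plus 18.1 kcal/mol gives -24.8 kcal/mol, which lies 3.1 kcal/mol from the computed -27.9 kcal/mol: outside the count's margin of 2.1 kcal/mol.

The class's rule on this step: -42.9 kcal/mol plus 15.0 kcal/mol gives -27.9 kcal/mol, which is the computed value to the tenth; of the two the class's rule lands nearer.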